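`Oc1ccc(/[C:9]([CH:11]=[CH2:2])=[CH:7]/[CH:6]=[CH:1]\[CH3:8])cc1`

The bonds to make and break here both belong to H8, and you read them off the labelled reaction: `Oc1ccc(/[C:9]([CH:11]=[CH2:2])=[CH:7]/[CH:6]=[CH:1]\[CH3:8])cc1>>Oc1ccc([C:9](=[CH:11]/[CH3:2])/[CH:7]=[CH:6]\[CH:1]=[CH2:8])cc1`. As drawn, from left to right, this step is a [1,7]-sigmatropic hydrogen shift. So which bonds are they? H8-C8 breaks and H8-C2 forms.

What is the reactant? It is a conjugated triene bearing a phenol ring. Walk along its chain from the methylene end. C2 is double-bonded to C11, C11 is single-bonded to C9, and C9 is double-bonded to C7. C7 is single-bonded to C6, C6 is double-bonded to C1, and C1 is single-bonded to C8. C8 is a methyl carbon, and H8 is one of its three hydrogens. Count the carbons from C8 to C2 and you reach seven.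

What sits on that chain? C9 bears the phenol ring, through the ring carbon para to the hydroxyl group. C11, C7, C6 and C1 each bear one hydrogen. At the two reacting carbons, C8 bears its three hydrogens and C1, and C2 bears two hydrogens and C11. How are the double bonds drawn? C6 and C11 stand on the same side of the C7-C9 double bond, and C7 and C8 stand on the same side of the C1-C6 double bond.

What happens to the bonds between C8 and C2? C8-C1 rises to a double bond, C6-C7 rises to a double bond, and C9-C11 rises to a double bond. C1-C6 drops to a single bond, C7-C9 drops to a single bond, and C11-C2 drops to a single bond.

What is new in the product? C8 is now a terminal methylene carbon, and C2 is a methyl carbon bearing the former H8, drawn on the same side of the C9-C11 double bond as C7.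

Counted from the reactant at its lowest located minimum; in this class one molecule passes through the saddle point; all at B3LYP-D3(BJ)/def2-SVP, geometries and harmonic frequencies too, as an ideal gas at 298.15 K and 1 atm. A Gibbs free energy of activation adds to the electronic barrier the changes in zero-point energy, thermal enthalpy and, times minus the temperature, entropy. 21.8 kcal/mol in electronic energy, 21.4 kcal/mol in free energy: a correction of -0.4 kcal/mol. 333 reactions of the class are counted: their median correction is -0.6 kcal/mol, and four of five run from -1.4 kcal/mol to 0.0 kcal/mol; here it lies inside that range. Taking 0.6 kcal/mol off the electronic barrier of each of these reactions gave the one in free energy to within 0.8 kcal/mol in at least four cases in five: the margin to keep. For this reaction the median correction gives 21.2 kcal/mol, the computed barrier 21.4 kcal/mol: a gap of 0.2 kcal/mol, inside the margin.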